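The question: how high is the barrier of the step `N#CC[CH:7]=[CH2:9].Clc1ccc([C:2](=[O:6])[O:8][OH:3])cc1>>N#CC[C@H:7]1[CH2:9][O:3]1.Clc1ccc([C:2]([OH:6])=[O:8])cc1`, and what does its transition state look like? The forecaster saw the structures, the bonds that change, the level and the medium. No number of the calculation reached it. The step drawn here, read from left to right, is an epoxidation of an alkene by a peracid (the Prilezhaev reaction). Partner A is `[CH2:9]=[CH:7]CC#N`, which bears C7 and C9, and partner B is `[O:6]=[C:2]([O:8][OH:3])c1ccc(Cl)cc1`, which bears H3, C2, O3, O6 and O8.

The drawn structures come first. In partner B, O3 carries H3 and is bonded to O8, and O8 is bonded to C2, which also bears the double-bonded O6. In partner A, C7 and C9 share the double bond. C9 is the terminal carbon, and C7 carries the methylene group that links it to the cyano group. As drawn, C9-O3, C7-O3 and H3-O6 form, while O3-H3 and O3-O8 break. In the drawing, C7-C9 and C2-O6 drop to single bonds and O8-C2 rises to a double bond. The product `N#CC[C@H]1CO1` holds a three-membered ring, and `O=C(O)c1ccc(Cl)cc1` is the carboxylic acid left behind.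

The forecaster pictured an attack of the alkene on O3 with H3 swinging over to O6. The forecaster reasoned that the cyano group would drain electron density from the alkene and raise the barrier. The forecaster reasoned that the chlorine on the ring would make the peracid a better oxygen donor and partly offset that effect. The forecaster argued that O3 would approach the unsubstituted terminal carbon C9 closely. It reasoned that O3-H3 would stretch only slightly at the saddle point since the proton transfer would trail the other changes. The forecaster concluded that long forming carbon-oxygen bonds and a proton still on O3 would place the transition state early.

The answer begins with the energy. Unless the sentence names something else, read every energy as electronic energy at M06-2X/def2-TZVP on geometries from B3LYP-D3(BJ)/def2-SVP in the gas phase and every barrier as measured from the complex of the two partners. For the climb from the complex, one set of structures, the saddle point and the minima on both sides as optimised at B3LYP-D3(BJ)/def2-SVP, gives a barrier in electronic energy above the complex of the two partners in the gas phase of 21.2 kcal/mol at B3LYP-D3(BJ)/def2-SVP, 19.6 kcal/mol at B3LYP/6-31G(d), 20.2 kcal/mol at B3LYP-D3(BJ)/def2-TZVP, 32.6 kcal/mol at M06-2X/6-311+G(d,p) and 33.8 kcal/mol at M06-2X/def2-TZVP. The blind forecast of 18.0 kcal/mol for the barrier in electronic energy above the complex of the two partners at M06-2X/def2-TZVP//B3LYP-D3(BJ)/def2-SVP in the gas phase came out 15.8 kcal/mol too low. The whole step comes to a reaction energy of -58.2 kcal/mol in electronic energy between the minima at the two ends of the path at M06-2X/def2-TZVP//B3LYP-D3(BJ)/def2-SVP in the gas phase. Between the frontier orbitals of the two partners, the gap from the HOMO of partner A to the LUMO of partner B at B3LYP-D3(BJ)/def2-SVP, 5.8 eV, is smaller than the gap from the HOMO of partner B to the LUMO of partner A at B3LYP-D3(BJ)/def2-SVP, 6.8 eV.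

The geometry of the saddle point comes next. The terminal carbon C9 meets O3 in the optimised structure with C9-O3 measuring 2.11 Å at the transition state. The forecast of 2.00 Å for C9-O3 came out 0.11 Å too short, which counts as a hit. The bond that carries the proton opens the path with O3-H3 measuring 0.99 Å at the reactant end of the path and then stands with O3-H3 measuring 1.02 Å at the transition state. The forecast of 1.02 Å for O3-H3 came out exactly right, which counts as a hit. The remaining distances of the saddle point are C7-O3 measuring 1.99 Å, H3-O6 measuring 1.56 Å and O3-O8 measuring 1.84 Å.

What remains is the look of the transition state. The path runs in one stage. By bond order is meant the Wiberg bond order in the IAO basis, by charge the IAO charge, at B3LYP-D3(BJ)/def2-SVP. Charge moves between the molecules in the same step: partner A has given up 0.31 e of charge at the transition state, and partner B has taken up 0.31 e of charge at the transition state. The two new bonds to O3 stand as follows: C9-O3 has made 34% of its change in bond order at the transition state, and C7-O3 has made 37% of its change in bond order. On the oxygen-oxygen bond, O3-O8 has made 47% of its change in bond order. The proton's two bonds come next: H3-O6 has made 18% of its change in bond order, and O3-H3 has made 14% of its change in bond order. Over the whole set, on average the several forming and breaking bonds stand at 30% of their change in bond order. The blind forecast that the transition state would be early holds: this is an early transition state. M06-2X/def2-TZVP puts the barriers of this class too high, and here B3LYP-D3(BJ)/def2-SVP happens to be the better guide: in the gas phase it gives this step an electronic barrier of 21.2 kcal/mol above the complex of the two partners.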